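What sits on the reacting atoms? The reaction as drawn is `c1cc(ccc1C)NC(=O)N(C[CH:3]=[CH2:5])c1[c:8]c(sc1C(=O)OC)C(OC)=O>>COC(c1sc(C(OC)=O)c2N(C(=O)Nc3ccc(cc3)C)C[C@@H:3]([CH2:5])[c:8]21)=O`. C8 is the thiophene carbon that bears no substituent. One of its ring neighbours carries an ester group, and the other carries the nitrogen. That nitrogen bears a urea group and the allyl arm, whose inner carbon is C3 and whose terminal carbon is C5. Which bonds have to change? C3-C8 forms, and C5-C3 becomes single. The reaction is a five-membered ring closure by an aryl radical onto an allyl group.

What could be argued before any calculation? The forecaster reasoned that an aryl-type radical is very reactive and that the step is strongly exothermic. It expected an early transition state with a long forming bond. It thought the tether would compress that bond slightly. The forecaster judged the barrier to be mainly geometric. Closing a ring onto a thiophene should stretch the tether, and the allyl group would have to rotate to bring the alkene over the radical.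

These are arguments, so what has to be known first? The forming bond comes first. The calculation yields a C3-C8 length of 2.28 Å in the transition state. The forecast of 2.30 Å for C3-C8 is 0.02 Å longer than the calculated value. And the alkene bond? The optimised structures give C5-C3 measuring 1.33 Å at the reactant end of the path, a C5-C3 distance of 1.35 Å in the transition state and a C5-C3 distance of 1.49 Å at the path's end. The new bond shows C3-C8 measuring 1.52 Å in the path's last minimum.

How high is the climb? Counting starts at the minimum at the start of the path, with gas-phase electronic energy. The geometries and energies come from OrbMol v2, a neural network potential. The computed answer is a 1.2 kcal/mol barrier. The blind forecast of 6.0 kcal/mol for the barrier lies 4.8 kcal/mol over the calculated value. One question remains: where does the step finish? The answer is a reaction energy that comes to -33.4 kcal/mol from the first minimum to the last. The path started from a single initial conformer. The potential was built to copy ωB97M-V in def2-TZVPD.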